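The bonds to be made and broken in `COc1cccc(-c2cccc[n:6]2)c1.[CH2:8]1[O:1][O:7]1>>COc1cccc(-c2cccc[n+:6]2[O-:1])c1.[CH2:8]=[O:7]` are N6-O1, which forms, and O1-O7 and O1-C8, which break. As drawn, from left to right, this step is an oxidation of a pyridine at nitrogen to its N-oxide by a dioxirane. The left-hand side holds two molecules. One of them, `COc1cccc(-c2cccc[n:6]2)c1`, consists of two six-membered rings joined by a single carbon-carbon bond: a pyridine ring, with N6 as its one nitrogen, and a benzene ring. The bond between the rings starts at a pyridine carbon directly bonded to N6, and the other carbon neighbour of N6 bears a hydrogen. On the benzene ring, a methoxy group stands meta to that bond. N6 carries no hydrogen, no substituent and no formal charge. The second molecule, `[CH2:8]1[O:1][O:7]1`, is a three-membered ring of C8, O1 and O7, with two hydrogens on C8. Each ring oxygen has exactly two neighbours. The right-hand side also holds two molecules. In `COc1cccc(-c2cccc[n+:6]2[O-:1])c1`, O1 is attached to N6 and to no other atom; N6 has three neighbours and a formal positive charge, O1 has a formal negative charge, and the molecule as a whole is neutral. O1 passes from the three-membered ring to N6. The other product, `[CH2:8]=[O:7]`, is formaldehyde, made up of C8, O7 and the two hydrogens of C8. The three-membered ring is gone, and O7-C8 rises to a double bond. Electronic energies in the gas phase are used throughout; the geometries come from B3LYP-D3(BJ)/def2-SVP and stay the same at both levels; a reaction energy is the difference between the separate, relaxed molecules of the two sides. At B3LYP/def2-SVP this step's reaction energy is -30.9 kcal/mol; at B3LYP-D3(BJ)/def2-SVP it is -32.3 kcal/mol; the shift is -1.4 kcal/mol. In this class, with 36 steps counted, the median shift is -0.7 kcal/mol, with eight of ten between -1.3 kcal/mol and -0.3 kcal/mol; this step is not among those counted; it lies under that span. As to a further step of the class, the reaction energy at B3LYP-D3(BJ)/def2-SVP is estimated as the one at B3LYP/def2-SVP less 0.7 kcal/mol, usually to within 0.6 kcal/mol, that span's farthest reach from its median; such a margin covers the move from one level to the other and says nothing of the error left at the second; in this class the margin exceeds half of the median shift (0.6 kcal/mol against 0.7 kcal/mol): eight of ten counted steps shift the same way, by anything from -1.3 kcal/mol to -0.3 kcal/mol, so the rule gives the direction rather than the size. For this step the rule yields -30.9 kcal/mol less 0.7 kcal/mol, that is -31.6 kcal/mol; at B3LYP-D3(BJ)/def2-SVP the calculation gives -32.3 kcal/mol; the difference, 0.7 kcal/mol, is outside the margin; without the median shift the two values lie 1.4 kcal/mol apart.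

How often such an estimate holds was counted on some computed cases of the class; for further cases it may hold less often.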